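`C[C:8](=O)[C@H:9](N)[C:4](O)=[O:6]`

The bonds to be made and broken, C8-O6 and C9-C8, belong to this reaction as drawn: `C[C:8](=O)[C@H:9](N)[C:4](O)=[O:6]>>C[C:8](=O)[O:6]/[C:4](O)=[CH:9]\N`. In this step a carbon-oxygen bond forms, a carbon-carbon bond breaks, a carbon-carbon single bond becomes a double bond and a carbon-oxygen double bond becomes a single bond; the steps of its class, steps that start from one molecule, taken from two public data sets and computed anew, all share this pattern of bonds between the same elements. The class takes in which changing bonds share an atom and leaves out all else in a structure; in size the members go up to 10 non-hydrogen atoms.

What is the reactant? It is an open chain of four carbons that ends in a carboxylic acid group at one end and a methyl group at the other. The methyl carbon is joined to C8, the carbon of a ketone group. C8 is joined to C9, a stereocentre that bears the amino group and one hydrogen. C9 is joined to C4, which bears a hydroxyl group and the doubly bonded O6.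

What changes among these atoms? C8-O6 forms and C9-C8 breaks. C9-C4 rises to a double bond, and C4-O6 drops to a single bond.

What is new in the product? O6 now links C8 to C4, and this link makes the product an ester of acetic acid. C4 bears that ester oxygen and a hydroxyl group, and C9 now bears the amino group and one hydrogen at the end of a carbon-carbon double bond.

Which ring do the reacting atoms make at the saddle point? C8, C9, C4 and O6 form a ring of four atoms.

In this class one molecule passes through the saddle point; level, geometries and harmonic frequencies: B3LYP-D3(BJ)/def2-SVP, gas phase; both barriers count from the minimum at the reactant end of the path. The energy that vibrations keep at absolute zero, the zero-point energy, differs between starting point and saddle point: that difference is added to the electronic barrier. For this step the calculation gives 54.4 kcal/mol in electronic energy and 52.9 kcal/mol with zero-point energy: its correction is -1.5 kcal/mol. Counted over 244 of the class's steps, the correction has a median of -2.4 kcal/mol; the middle four fifths reach from -3.3 kcal/mol to -1.3 kcal/mol; the step told here lies inside that range. With 2.4 kcal/mol taken off, the electronic barrier met the barrier with zero-point energy within 1.1 kcal/mol in at least four of five counted steps; the same serves for a further step of the class. Here: 54.4 kcal/mol less 2.4 kcal/mol leaves 52.0 kcal/mol, against 52.9 kcal/mol computed: 0.9 kcal/mol apart, inside the margin.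

How often such an estimate holds was counted on some computed cases of the class; for further cases it may hold less often.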